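I start with what is drawn. `C1CC1[N+:6](=[CH2:3])[O-:5].C/[CH:2]=[CH:1]/[N+](=O)[O-]>>C[C@@H:2]1[CH2:3][N:6](C2CC2)[O:5][C@H:1]1[N+](=O)[O-]`

On the left, C3 is a bare methylene end, double-bonded to N6. N6 also carries the cyclopropyl group and O5, and O5 bears the negative charge. In the partner, C2 carries a methyl group and C1 carries the nitro group. C2 and C1 share the double bond.

Now the right side. C3 is bonded to C2, and O5 is bonded to C1. So I count two new bonds: C3-C2 forms and O5-C1 forms. C3-N6 drops to a single bond. C2-C1 drops to a single bond. The product holds a ring of five atoms: C1, C2, C3, N6 and O5. Each group stays on its atom.

The step drawn here, read from left to right, is a 1,3-dipolar cycloaddition of a nitrone to an alkene.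

At the saddle point the reacting atoms form a ring of five atoms, and the shape is endo, with nitro as the reference group.

I work with one set of structures. The saddle point and the minima on both sides were optimised at B3LYP-D3(BJ)/def2-SVP. Every other level is a single point on those structures.

Two questions are open. How high is this saddle point at each level? And how far apart do the levels put it?

Energies are given in electronic energy at B3LYP-D3(BJ)/def2-SVP in the gas phase and a barrier is counted from the separated molecules, unless something else is named.

I begin where the structures come from, and the calculation finds a barrier of 3.6 kcal/mol above the separated molecules, in electronic energy at B3LYP-D3(BJ)/def2-SVP in the gas phase. I keep the structures and take the first single point, which yields a barrier of 11.7 kcal/mol above the separated molecules, in electronic energy at B3LYP/6-31G(d)//B3LYP-D3(BJ)/def2-SVP in the gas phase. The second single point brings a barrier of 7.1 kcal/mol above the separated molecules, in electronic energy at PBE0-D3(BJ)/def2-TZVP//B3LYP-D3(BJ)/def2-SVP in the gas phase.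

Now the product end of the step, in the same order. I write down a reaction energy of -33.0 kcal/mol between the separate, relaxed molecules of the two sides, in electronic energy at B3LYP-D3(BJ)/def2-SVP in the gas phase. Beside it stands a reaction energy of -27.8 kcal/mol between the separate, relaxed molecules of the two sides, in electronic energy at B3LYP/6-31G(d)//B3LYP-D3(BJ)/def2-SVP in the gas phase. Then comes a reaction energy of -35.2 kcal/mol between the separate, relaxed molecules of the two sides, in electronic energy at PBE0-D3(BJ)/def2-TZVP//B3LYP-D3(BJ)/def2-SVP in the gas phase.

That leaves the distance of each single point from the level of the structures. I take the barriers one at a time. With B3LYP-D3(BJ)/def2-SVP as the reference, B3LYP/6-31G(d)//B3LYP-D3(BJ)/def2-SVP gives a barrier, counted from the separated molecules, that is 8.1 kcal/mol higher, in electronic energy in the gas phase. I turn to the second single point. With B3LYP-D3(BJ)/def2-SVP as the reference, PBE0-D3(BJ)/def2-TZVP//B3LYP-D3(BJ)/def2-SVP gives a barrier, counted from the separated molecules, that is 3.5 kcal/mol higher, in electronic energy in the gas phase.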